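The case under discussion is the cycloaddition drawn as `FC(F)(F)[C:7]([CH:3]=[CH2:9])=[O:6].C1CO[CH:4]=[CH:1]C1>>FC(F)(F)[C:7]1=[CH:3][CH2:9][C@@H:4]2OCCC[C@@H:1]2[O:6]1`. Which of the two new bonds, C9-C4 or O6-C1, has gone further at the transition state?

The drawing is read first. As for the two molecules, partner A is `[CH2:9]=[CH:3][C:7](=[O:6])C(F)(F)F`, which bears C3, O6, C7 and C9, and partner B is `[CH:1]1=[CH:4]OCCC1`, which bears C1 and C4. Partner A is a vinyl ketone: the terminal methylene carbon C9 is doubly bonded to C3, C3 is singly bonded to the carbonyl carbon C7, and C7 carries the oxygen O6 and a trifluoromethyl group. Partner B is a six-membered cyclic enol ether, in which C4 is the alkene carbon attached to the ring oxygen and C1 is its neighbour, attached to a ring methylene group. In the product C9-C4 forms and O6-C1 forms, so a second six-membered ring is fused onto the first. Within that new ring C9-C3 drops to a single bond, C3-C7 rises to a double bond, C7-O6 drops to a single bond and C4-C1 drops to a single bond. The reacting atoms form a ring of six atoms at the transition state, and the approach is endo.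

A word on the reference points is needed ahead of the numbers: at the reactant end of the path the two partners lie side by side in one complex.

In the order reactant end of the path, transition state, product end, the bonds that change have these Wiberg orders (IAO basis, at B3LYP-D3(BJ)/def2-SVP): C9-C4 0.00, 0.50, 0.99; O6-C1 0.00, 0.27, 0.91; C3-C7 1.05, 1.36, 1.78; C9-C3 1.87, 1.35, 1.03; C7-O6 1.86, 1.50, 1.05; C4-C1 1.82, 1.36, 0.97.

On the opening question, of the bonds that form or break, C9-C4, which forms, has come furthest at the transition state, 50% of its change in bond order, and O6-C1, which forms, least, 30%. The bond named there as furthest joins the methylene end of partner A to the oxygen-bearing alkene carbon of partner B; the other joins the carbonyl oxygen to the alkene carbon next to the ring methylene group. How evenly do the two advance? In the calculation, the synchronicity at the transition state is 0.75: it is counted only over the bonds that form or break (C9-C4 and O6-C1), not over those that only change their order, and 1 would mean that all of them have gone through the same share of their change in bond order.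

What does each molecule pay to take up its shape at the saddle point? The decomposition shows that to reach its shape at the transition state partner A needs 19.7 kcal/mol of electronic energy and partner B 13.7 kcal/mol at B3LYP-D3(BJ)/def2-SVP in the gas phase: the larger part of the distortion is partner A's. Set beside these costs is an electronic interaction energy of -18.0 kcal/mol between the two distorted partners at the transition state at B3LYP-D3(BJ)/def2-SVP in the gas phase.

The atoms are taken next, at the same three places.

In e, and in the order reactant end of the path, transition state, product end, the labelled atoms bear these IAO charges, at B3LYP-D3(BJ)/def2-SVP: C9 -0.19, -0.20, -0.24; C3 -0.20, -0.23, -0.20; C7 0.32, 0.22, 0.13; O6 -0.36, -0.44, -0.34; C4 0.04, 0.06, 0.09; C1 -0.23, -0.06, 0.08.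

Where is the change on the way to the saddle point concentrated? By this analysis, among the labelled atoms C1 has become more positive by 0.17 e on the way to the transition state, more than any other. C1 is the alkene carbon of partner B that is remote from the ring oxygen, and it is the atom to which O6 becomes bonded. What is shown is a set of atomic charges at three points of one path; the analysis assigns them to atoms and says nothing beyond that.

The height of the saddle point remains, and the computed result is a 23.6 kcal/mol barrier in electronic energy above the separated molecules at ωB97M-V/def2-TZVP//B3LYP-D3(BJ)/def2-SVP in the gas phase.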